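`COCC[S:9]C.CO[CH2:1][Br:8]`

The forecaster thought at once of the carbon C1 on seeing `COCC[S:9]C.CO[CH2:1][Br:8]>>COCC[S@+:9](C)[CH2:1]OC.[Br-:8]`. Its methoxy oxygen was thought to make this carbon special.

As drawn, from left to right, this step is a bimolecular alkylation of a sulfide by an alkyl halide to a sulfonium salt.

Read off the drawing, S9 carries a methyl group and a methoxyethyl arm, and C1 carries a methoxy group, two hydrogens and the bromine Br8. Two bonds change: S9-C1 forms and C1-Br8 breaks. The sulfur ends up as the sulfonium centre of a cation, and Br8 leaves as the bromide anion. Partner A is `COCC[S:9]C`, which bears S9, and partner B is `CO[CH2:1][Br:8]`, which bears C1 and Br8.

What should the methoxy oxygen do to the reacting carbon? The forecaster reasoned that this oxygen would donate electron density into the orbital emptying at C1 as the carbon-bromine bond loosened. It inferred that C1 would then cope with a stretched arrangement, with both the breaking and the forming bond long.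

What should the sulfur bring to this? The forecaster pictured sulfur as soft and polarizable. It reasoned that such an atom would pair well with a soft, stretched carbon centre.

How high should the climb be, then? The forecaster argued that the oxygen on C1 would ease the climb. It reasoned that the polar aprotic medium would also help, because it should stabilise the transition state against the separated neutral molecules. The forecaster concluded that the barrier should lie noticeably below that of a neutral sulfide displacing bromide from an unactivated primary carbon.

And the look of the transition state? The forecaster expected C1-Br8 to be stretched well beyond its normal length. It expected S9-C1 to be still long at that point. The forecaster judged the transition state to be central because both bonds should be long and the shift of electrons only partial.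

How long is the new bond at the saddle point? The product has an S9-C1 distance of 1.90 Å at the product end of the path, and the optimised saddle point has an S9-C1 distance of 2.68 Å at the transition state. The forecast of 2.45 Å for S9-C1 came out 0.23 Å too short.

And the bond that breaks? In the calculation the reactant has a C1-Br8 distance of 2.08 Å at the reactant end of the path, and the saddle point has a C1-Br8 distance of 2.78 Å at the transition state. The forecast of 2.55 Å for C1-Br8 came out 0.23 Å too short.

The next question concerns the bonding itself, and by bond order is meant the Wiberg bond order in the IAO basis, by charge the IAO charge, at B3LYP-D3(BJ)/ma-def2-SVP (with p functions on hydrogen). How far have the two bonds come at the saddle point? The structure carries an S9-C1 bond order of 0.25 at the transition state and a C1-Br8 bond order of 0.25. S9-C1 has covered 28% of the way to its product bond order, and C1-Br8 has covered 71% of the way to its product bond order. The two forming and breaking bonds have made 49% of their change in bond order on average. The blind forecast that the transition state would be central holds: this is a central transition state.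

How evenly do the two bonds move? The path runs in one stage. C1-Br8 is further along than S9-C1 at the transition state, with a synchronicity of 0.57 at the transition state.

Where have the electrons gone by then? Partner A has given up 0.22 e of charge at the transition state, and partner B has taken up 0.22 e of charge at the transition state. The path takes the bromine from -0.26 e on Br8 at the reactant end of the path to -0.79 e on Br8 at the transition state. The sulfur goes from 0.03 e on S9 at the reactant end of the path to 0.17 e on S9 at the transition state.

Which pair of frontier orbitals lies closest? Partner A offers the HOMO of partner A at -6.3 eV at B3LYP-D3(BJ)/ma-def2-SVP (with p functions on hydrogen), and partner B offers the LUMO of partner B at -0.9 eV at B3LYP-D3(BJ)/ma-def2-SVP (with p functions on hydrogen). The gap from the HOMO of partner A to the LUMO of partner B at B3LYP-D3(BJ)/ma-def2-SVP (with p functions on hydrogen), 5.4 eV, is smaller than the gap from the HOMO of partner B to the LUMO of partner A at B3LYP-D3(BJ)/ma-def2-SVP (with p functions on hydrogen), 8.1 eV.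

What does the climb cost? From here on, energies are given in electronic energy at ωB97X-D/def2-TZVP//B3LYP-D3(BJ)/ma-def2-SVP (with p functions on hydrogen) in a conductor-like polarizable continuum model of acetonitrile, unless something else is named, and a barrier is counted from the separated molecules; the geometries were optimised in that medium too. How is the price of reshaping the two molecules shared out? The electronic distortion energy of partner B at B3LYP-D3(BJ)/ma-def2-SVP (with p functions on hydrogen) in a conductor-like polarizable continuum model of acetonitrile, 11.8 kcal/mol, is larger than that of partner A, 0.3 kcal/mol. The two reshaped molecules then meet with an electronic interaction energy of -10.9 kcal/mol between the two distorted partners at the transition state at B3LYP-D3(BJ)/ma-def2-SVP (with p functions on hydrogen) in a conductor-like polarizable continuum model of acetonitrile. For the step as a whole, the calculation arrives at a reaction energy in electronic energy between the separate, relaxed molecules of the two sides at ωB97X-D/def2-TZVP//B3LYP-D3(BJ)/ma-def2-SVP (with p functions on hydrogen) in a conductor-like polarizable continuum model of acetonitrile that comes to -5.2 kcal/mol. The climb itself is a 5.7 kcal/mol barrier in electronic energy above the separated molecules at ωB97X-D/def2-TZVP//B3LYP-D3(BJ)/ma-def2-SVP (with p functions on hydrogen) in a conductor-like polarizable continuum model of acetonitrile. The blind forecast of 14.0 kcal/mol for the barrier in electronic energy above the separated molecules at ωB97X-D/def2-TZVP//B3LYP-D3(BJ)/ma-def2-SVP (with p functions on hydrogen) in a conductor-like polarizable continuum model of acetonitrile came out 8.3 kcal/mol too high.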